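`C[N:2]1N[CH:6](C)[O:1][CH2:8]1`

Let me read the drawing. N2 carries a methyl group and is bonded to the ring nitrogen that bears hydrogen. C6 carries a methyl group and a hydrogen, and it sits on that same ring nitrogen. C8 is a bare methylene between O1 and N2. O1 joins C6 to C8. Those five atoms make one five-membered ring. The reaction is `C[N:2]1N[CH:6](C)[O:1][CH2:8]1>>C[N:2]1N[CH:6]1C.[O:1]=[CH2:8]`. I list the changes. C6-N2 forms. C6-O1 breaks. C8-N2 breaks. C8-O1 rises to a double bond. So a three-membered ring stays behind and formaldehyde leaves.

From the structures alone one would expect C6-O1 to loosen first. The forecaster reasoned that the lone pair of the neighbouring nitrogen would assist that cleavage. It reasoned that O1 would then carry negative charge and push toward a double bond with C8. That push should expel N2 from C8. The freed N2 would then swing onto C6. So C8-N2 should go only once C6-O1 had largely gone. The forecaster pictured a path in two stages, with charge separation in the opening stage and formaldehyde release coupled to ring closure in the next. The forecaster expected the three-membered ring to make the step strongly uphill, and it concluded that the transition state would lie late. It expected the barrier to come from a ring bond breaking with scant compensation until the closure.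

Now the path. What follows is electronic energy at B3LYP-D3(BJ)/def2-SVP in the gas phase wherever nothing else is named, with each barrier counted from the minimum at the reactant end of the path. Bond orders are Wiberg bond orders in the IAO basis and charges are IAO charges. My eye goes to C6-N2, C6-O1 and C8-N2: at 25% of the stretch of the path in which the bonds change the electronic energy at B3LYP-D3(BJ)/def2-SVP in the gas phase is 64.2 kcal/mol above the minimum at the reactant end of the path, with C6-N2 at 2.11 Å (bond order 0.15), C6-O1 at 2.08 Å (0.54), C8-N2 at 1.49 Å (0.91).

Where does the transition state lie? The transition state lies at 48% of the stretch of the path in which the bonds change. The blind forecast that the transition state would be late does not hold: judged by how far the bond changes have come, the transition state is central.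

How high is that saddle point? The calculation gives a barrier of 82.6 kcal/mol in electronic energy above the minimum at the reactant end of the path at B3LYP-D3(BJ)/def2-SVP in the gas phase. Next to it stands a barrier of 86.5 kcal/mol in electronic energy above the minimum at the reactant end of the path at ωB97M-V/def2-TZVP//B3LYP-D3(BJ)/def2-SVP in the gas phase. On the height, the blind forecast of 45.0 kcal/mol for the barrier in electronic energy above the minimum at the reactant end of the path at B3LYP-D3(BJ)/def2-SVP in the gas phase lies 37.6 kcal/mol under the calculated value.

Which of the two breaking bonds moves first, C6-O1 or C8-N2? The blind forecast that C6-O1 would change before C8-N2 along the path holds: along the path C6-O1 changes before C8-N2. I want the mark for each of them. C6-O1 is half changed at 35% of the stretch of the path in which the bonds change, and C8-N2 is half changed at 71% of that stretch. And C6-N2? C6-N2 is half changed at 48% of that stretch. The blind forecast that N2 would be freed from C8 before swinging onto C6 does not hold: along the path C6-N2 changes before C8-N2.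

Does the path break into stages? The blind forecast that the path would run in two stages does not hold: the path has a single stage.

Now C8-N2 once more, with C6-O1 beside it: at 75% of the stretch of the path in which the bonds change the electronic energy at B3LYP-D3(BJ)/def2-SVP in the gas phase is 50.9 kcal/mol above the minimum at the reactant end of the path, with C6-N2 at 1.45 Å (bond order 0.93), C6-O1 at 2.58 Å (0.03), C8-N2 at 1.79 Å (0.48). At 75% of that stretch the path is not yet at its end: the energy there lies 14.2 kcal/mol above the minimum at the product end of the path. The calculation gives a 36.7 kcal/mol reaction energy in electronic energy between the minima at the two ends of the path at B3LYP-D3(BJ)/def2-SVP in the gas phase.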